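Both paths start from the same two molecules, `[CH2:3]=[N+:1]([O-:6])CC(=O)OC` and `[CH:8]#[C:5]C(OC)OC`, and both end in a five-membered ring holding N1, C3, O6 and the two alkyne carbons. Look at the first molecule: N1 carries the ester group on a methylene arm, C3 is the methylene end of the double bond to N1, and O6 sits on N1 with the negative formal charge. In the second molecule, C5 carries the dimethyl acetal group and C8 carries a hydrogen. Whichever way the two meet, C3-N1 drops to a single bond, the triple bond between C5 and C8 ends up double, and the formal charges on N1 and O6 are gone. The ester arm and the acetal group keep their own bonds as drawn.

I read the fork as a matter of which way round the alkyne lies. On the substituted carbon at oxygen path, `COC(=O)C[N+:1](=[CH2:3])[O-:6].COC(OC)[C:5]#[CH:8]>>COC(=O)C[N:1]1[CH2:3][CH:8]=[C:5](C(OC)OC)[O:6]1`, the new bonds are C3-C8 and O6-C5, and the ring in `COC(=O)C[N:1]1[CH2:3][CH:8]=[C:5](C(OC)OC)[O:6]1` has the acetal group on the carbon next to O6. On the substituted carbon at carbon path, `COC(=O)C[N+:1](=[CH2:3])[O-:6].COC(OC)[C:5]#[CH:8]>>COC(=O)C[N:1]1[CH2:3][C:5](C(OC)OC)=[CH:8][O:6]1`, the new bonds are C3-C5 and O6-C8, and the ring in `COC(=O)C[N:1]1[CH2:3][C:5](C(OC)OC)=[CH:8][O:6]1` has that group on the carbon next to C3. The two products are isomers.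

That leaves plain questions. What do the new bonds look like at each transition state? How high is each barrier? Can the calculation tell the two paths apart? And where do the two transition states differ?

In both paths the reacting atoms form a ring of five atoms at the transition state. Taking the fork in the order drawn, the optimised structures show C3-C8 at 2.18 Å and O6-C5 at 2.17 Å at the transition state of the substituted carbon at oxygen path. The other branch shows C3-C5 at 2.21 Å and O6-C8 at 2.14 Å at the transition state of the substituted carbon at carbon path.

Now for the heights. Energies are given in electronic energy at ωB97M-V/def2-TZVP//B3LYP-D3(BJ)/def2-SVP in the gas phase and a barrier is counted from the separated molecules, unless something else is named. On that footing, the barrier in electronic energy above the separated molecules at ωB97M-V/def2-TZVP//B3LYP-D3(BJ)/def2-SVP in the gas phase on the substituted carbon at carbon path, 7.9 kcal/mol, and that on the substituted carbon at oxygen path, 8.6 kcal/mol, are about the same. Setting the two side by side, the barrier in electronic energy above the separated molecules at ωB97M-V/def2-TZVP//B3LYP-D3(BJ)/def2-SVP in the gas phase of the substituted carbon at oxygen path and that of the substituted carbon at carbon path lie 0.7 kcal/mol apart, which counts as about the same. For anyone hoping to pick a branch, the substituted carbon at carbon path and the substituted carbon at oxygen path lie too close to name a winner.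

The two rings themselves are the next thing to compare. The reaction energy in electronic energy between the separate, relaxed molecules of the two sides at ωB97M-V/def2-TZVP//B3LYP-D3(BJ)/def2-SVP in the gas phase on the substituted carbon at oxygen path, -55.4 kcal/mol, is higher than that on the substituted carbon at carbon path, -57.7 kcal/mol.

What, then, can be said of the transition states? Two yardsticks come in here: the bond orders are of Wiberg's kind, in the IAO basis and the charges are IAO charges, at B3LYP-D3(BJ)/def2-SVP. As for their place along the way, the transition state is early in both paths. Looking at one branch's pair of new bonds, C3-C5 and O6-C8 are about equally far along at the transition state of the substituted carbon at carbon path.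

Start the charges with the two atoms that come from `[CH2:3]=[N+:1]([O-:6])CC(=O)OC`: the two paths are about the same in the charge on C3 and the charge on O6, all at the transition state. The alkyne carbons are where the branches part. One branch carries -0.24 e on C8 at the transition state of the substituted carbon at oxygen path and -0.01 e on C5. The other carries -0.11 e on C5 at the transition state of the substituted carbon at carbon path and -0.14 e on C8.

One last look at the two barriers: the barrier in electronic energy above the separated molecules at B3LYP-D3(BJ)/def2-SVP in the gas phase on the substituted carbon at carbon path, 1.7 kcal/mol, and that on the substituted carbon at oxygen path, 2.3 kcal/mol, are about the same.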